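Start with what the drawing of `[CH:1]#[C:4][C:2]1(CC)C[CH2:8]1` shows. C2 is a carbon of a three-membered ring with four carbon neighbours: an ethyl group, the alkyne carbon C4, the methylene C8 and a second ring methylene. C4 is triply bonded to C1, and C1 carries only the hydrogen H1. In the product `CC[C:2]1=[C:4]=[CH:1][CH2:8]C1` the ethyl group still sits on C2, and C2, C4 and C1 form a run of two cumulated double bonds inside a five-membered ring.

What has to happen between the two drawings? The whole step is `CC[C:2]1([C:4]#[CH:1])C[CH2:8]1>>CC[C:2]1=[C:4]=[CH:1][CH2:8]C1`. C2-C8 breaks and opens the small ring. C8-C1 forms at the terminal alkyne carbon. C2-C4 rises to a double bond, and C4-C1 drops to a double bond. At the saddle point C2, C4, C1 and C8 make up a ring of four reacting atoms, while H1 stays on C1 outside that ring.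

A sceptic now asks what a barrier for this migration of C8 is worth as a number. How high is it, and how much of the figure belongs to the level chosen? Before any energy is quoted, the convention has to be fixed: the level is B3LYP-D3(BJ)/def2-SVP in the gas phase and the energies are given in electronic energy, unless something else is named; a barrier is counted from the minimum at the reactant end of the path. The saddle point and the minima on both sides were optimised there, and the other two levels are single points on those structures.

What does leaving out the dispersion correction in the level's name do, with the basis set kept? The answer from the single points is that in electronic energy in the gas phase, the change from B3LYP-D3(BJ)/def2-SVP to B3LYP/def2-SVP//B3LYP-D3(BJ)/def2-SVP raises the barrier, counted from the minimum at the reactant end of the path, by 1.2 kcal/mol.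

What does the second change of level do, where both parts of the name are different? Here, in electronic energy in the gas phase, the change from B3LYP-D3(BJ)/def2-SVP to M06-2X/def2-TZVP//B3LYP-D3(BJ)/def2-SVP moves the barrier, counted from the minimum at the reactant end of the path, by 0.3 kcal/mol, which counts as about the same.

Only now do the absolute heights have a meaning that can be checked against those shifts. How high does the saddle point stand in each case? In the same order of levels, keeping the structures of the saddle point and of the minima on both sides as B3LYP-D3(BJ)/def2-SVP gave them, the barrier in electronic energy above the minimum at the reactant end of the path in the gas phase is 75.9 kcal/mol at B3LYP-D3(BJ)/def2-SVP, 77.1 kcal/mol at B3LYP/def2-SVP and 75.6 kcal/mol at M06-2X/def2-TZVP.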